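`CC(C)(C)/[CH:1]=[CH:3]/[CH+][C:2](C)=[CH2:7]`

A tert-butyl group sits on C1 and a methyl group on C2 in the reaction `CC(C)(C)/[CH:1]=[CH:3]/[CH+][C:2](C)=[CH2:7]>>CC(C)(C)[C@H:1]1[CH2:7][C+:2](C)C=[CH:3]1`. As drawn, from left to right, this step is a 4 pi electrocyclic ring closure of a pentadienyl cation. The reactant is an open chain of five carbons, running C1, C3, an unlabelled carbon, C2 and C7, with the tert-butyl group as a branch at one end. C1 carries that group and one hydrogen, C3 carries one hydrogen, and a double bond joins these two atoms. The unlabelled carbon between C3 and C2 carries one hydrogen and the formal positive charge. C2 has no hydrogen: it is bonded to the methyl group, to the charged carbon and, by a double bond, to C7. C7 is a methylene end with two hydrogens and no other substituent. The two ends of the chain are thus C1 and C7: one bears the tert-butyl group, the other bears only hydrogens, and the methyl group stands on the carbon next to the methylene end. In this step C7-C1 forms, C7-C2 drops to a single bond, and C3-C1 drops to a single bond. The new bond closes a five-membered carbon ring. In that ring C1 is a stereocentre as drawn, C2 bears the methyl group and the formal positive charge, and the unlabelled carbon now has its double bond to C3. The geometries come from B3LYP-D3(BJ)/def2-SVP; the barriers, electronic energies in the gas phase, count from the reactant at its lowest located minimum. Between M06-2X/def2-TZVP and ωB97M-V/def2-TZVP this step's barrier moves by -1.5 kcal/mol: from 10.9 kcal/mol to 9.4 kcal/mol. Of its class 188 steps are computed alike: for them that move has a median of -1.2 kcal/mol, and eight of ten lie between -1.7 kcal/mol and -0.8 kcal/mol: this step lies inside that span. A next step of this class computed alike: its barrier at M06-2X/def2-TZVP plus the class's median, give or take 0.5 kcal/mol, is what to expect at ωB97M-V/def2-TZVP: it held in eight of ten or more of these steps. On this step itself 10.9 kcal/mol with the median added gives 9.7 kcal/mol, 0.3 kcal/mol from the 9.4 kcal/mol at ωB97M-V/def2-TZVP: within that allowance; with nothing added the two barriers lie 1.5 kcal/mol apart; this step is itself among the 188 steps counted.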